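Two bonds have to be made in `Fc1ccc([C:5]#[N+:8][S-:1])cc1.CC(C)(C)[C:4]#[CH:9]>>CC(C)(C)[c:4]1[c:5](-c2ccc(F)cc2)[n:8][s:1][cH:9]1`, C5-C4 and S1-C9, and none has to be broken outright: the two bonds reduced in order are C5-N8 and C4-C9, each a triple bond as drawn. The step drawn here, read from left to right, is a 1,3-dipolar cycloaddition of a nitrile sulfide to an alkyne.

The nitrile sulfide `Fc1ccc([C:5]#[N+:8][S-:1])cc1` contributes a chain of three reacting atoms, C5, N8 and S1. C5 is joined to N8 by the triple bond and carries a phenyl ring, and that ring has a fluorine atom in the para position to C5. N8 bears a formal positive charge. S1, bound to N8 alone, bears a formal negative charge and forms the other end of the chain. The alkyne `[CH:9]#[C:4]C(C)(C)C` contributes its two triply bonded carbons, C4 and C9. C4 carries a tert-butyl group, a quaternary carbon with three methyl groups. C9 carries a hydrogen atom, and the alkyne is therefore terminal.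

The drawn pairing joins the two ends of the chain to the two alkyne carbons. In C5-C4, the carbon with the fluorophenyl group meets the carbon with the tert-butyl group. In S1-C9, the sulfur atom meets the carbon with the hydrogen atom. The fluorine atom, the phenyl ring, the tert-butyl group and the hydrogen atom on C9 take part in none of the listed bond changes.

The product `CC(C)(C)[c:4]1[cH:9][s:1][n:8][c:5]1-c1ccc(F)cc1` contains a new five-membered ring, an isothiazole, made up of S1, N8, C5, C4 and C9, and it has no formal charges. The fluorophenyl group on C5 and the tert-butyl group on C4 stand on neighbouring ring atoms, and C9, now bound to S1, retains its hydrogen atom.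

B3LYP-D3(BJ)/def2-SVP for energies, geometries and harmonic frequencies alike, ideal gases at 298.15 K and 1 atm each; in this class two molecules meet at the saddle point, and barriers count from the separated molecules. From electronic to Gibbs free energy a barrier adds three changes: zero-point energy, thermal enthalpy, and entropy times minus the temperature. This reaction's barrier: 12.3 kcal/mol in electronic energy, 24.4 kcal/mol in free energy; the correction is +12.1 kcal/mol. By itself the entropy term is +11.7 kcal/mol: two molecules that moved freely are one unit at the saddle point, and that motion is now vibration. Four in five of 337 counted reactions of the class show a correction from +10.6 kcal/mol to +13.8 kcal/mol, median +12.0 kcal/mol; here it lies inside that range. What to try on a further reaction of the class: add 12.0 kcal/mol, allow a margin of 1.8 kcal/mol; at least four cases in five stayed inside that. 12.3 kcal/mol plus 12.0 kcal/mol makes 24.3 kcal/mol; computed: 24.4 kcal/mol; the gap, 0.1 kcal/mol, lies inside the margin.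

How often such an estimate holds was counted on some computed cases of the class; for further cases it may hold less often.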